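`C=[C:6]=[C:4](C)[CH2:8][C:2](N)=O`

Begin with the bonds: in step 1 C2-C6 forms and C2-C8 breaks. The starting molecule is `C=C=C(C)CC(N)=O`, or with labels `C=[C:6]=[C:4](C)[CH2:8][C:2](N)=[O:5]`. It is an allene with a primary amide hung on a methylene arm. C6 is the central allene carbon. C4 is the allene carbon that bears the methyl group and the methylene carbon C8. C2 is the amide carbon, bonded to C8, to the amino group and to the carbonyl oxygen O5. The three carbons C8, C4 and C6 make up the frame of this step. In the reactant the amide carbon sits on one terminus of that frame, in the product on the opposite one.

What that leaves behind is `C=C(C)C(=C)C(N)=O`, with labels `C=[C:6]([C:2](N)=[O:5])[C:4](C)=[CH2:8]`. The drawing tells the rest. C6 now carries the amide carbon C2 and holds its own terminal methylene by a double bond. C6-C4 drops to a single bond. C4-C8 rises to a double bond. The allene is gone and a butadiene stands in its place, with the amide group on one inner carbon and the methyl group on the other. The amide group itself, amino group and carbonyl oxygen included, is drawn unchanged on both sides.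

At the saddle point the reacting atoms C2, C8, C4 and C6 form a ring of four atoms. How far is the amide carbon from each of its two partners there? The optimised geometry has lengths of 2.04 Å for C2-C8 and 1.97 Å for C2-C6 at the saddle point of step 1. What is left of the old bond, and what is there of the new one? A word on terms: by bond order is meant the Wiberg bond order in the IAO basis, by charge the IAO charge, at B3LYP-D3(BJ)/def2-SVP on the data set's geometries. The calculation finds a bond order of 0.45 for C2-C8 at the saddle point of step 1 and a bond order of 0.46 for C2-C6. For the two bonds of the carbon frame that swap their roles it has a bond order of 1.54 for C6-C4 and a bond order of 1.28 for C4-C8.

Which of several like atoms carries a label into the next step is our convention, no finding; otherwise an atom keeps its label throughout.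

Now the butadiene amide is the reactant, and in step 2 C4-O5 forms and C6-C4 breaks. In this reactant C4 is the inner diene carbon with the methyl group and the methylene C8, which makes an isopropenyl group of the three carbons. O5 is the carbonyl oxygen on C2. The frame this time is C6, C2 and O5. In the reactant the isopropenyl group sits on the carbon terminus of that frame, in the product on the oxygen terminus.

The product is `C=C=C(N)OC(=C)C`, with labels `C=[C:6]=[C:2](N)[O:5][C:4](C)=[CH2:8]`. C2-C6 rises to a double bond. C2-O5 drops to a single bond. C6 has two double bonds, one to its terminal methylene and one to C2, so an allene is drawn here too. The carbonyl group is gone. O5 is an ether oxygen between two alkene carbons, and C2 bears the amino group beside it.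

The saddle point has a ring of four atoms here as well: C4, C6, C2 and O5. How close has the oxygen come to the isopropenyl carbon, and how far off is the carbon it sat on? The geometry shows lengths of 1.74 Å for C4-O5 and 2.09 Å for C6-C4 at the saddle point of step 2. In bond orders that picture reads as a bond order of 0.55 for C4-O5 and a bond order of 0.44 for C6-C4. The frame itself shows a bond order of 1.17 for C2-C6 and a bond order of 1.33 for C2-O5.

From the first structure to the last, by the labels: C2-C6 and C4-O5 are there at the end and were not at the start; C2-C8 and C6-C4 were there at the start and are not at the end.

What does each of these two shifts cost, and where does the allenyl ether stand against the allenyl amide?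

All energies here are electronic energies, without zero-point or thermal corrections, at B3LYP-D3/TZVP in the gas phase; a barrier counts from the molecule before its step, optimised on its own. Energies: the RGD1 data set's own, at B3LYP-D3/TZVP; bond orders and charges: ours, at B3LYP-D3(BJ)/def2-SVP on its geometries; the set tied each saddle point to its reaction by a trained classifier and reports no path followed from any of them at a DFT level. The data set lists step 1 in the opposite direction: there the side told here as the reactant is listed as the product, and the barrier told here is counted from the data set's own energies of the saddle point and of that side. The data set computed each step by itself, as a separate entry. Laying them end to end is our doing: one entry's product is the next entry's reactant, and its energies in the two entries agree within 0.05 kcal/mol. Nothing in the numbers says that a molecule would take this road. The profile in kcal/mol, heights counted from the starting molecule: step 1, a barrier of 71.3 to a saddle point at 71.3, product at -10.2; step 2, a barrier of 91.2 to a saddle point at 81.0, product at 38.1.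

Stand on the butadiene amide and look both ways: from the product of step 1 it is 81.5 kcal/mol back over step 1's saddle point and 91.2 kcal/mol on over step 2's: the way back is the lower one. On the top of this road: the highest point of this chain is the saddle point of step 2, 81.0 kcal/mol above the starting molecule. On the last structure: the end of this chain lies 38.1 kcal/mol above the starting molecule. With the two steps set side by side, the largest barrier, 91.2 kcal/mol, is step 2's, and no rise to a later saddle point is larger: judged by electronic energy, step 2 is the slowest step of this chain. As for how that height comes about, the saddle point of step 2 lies 81.0 kcal/mol above the starting molecule: the product of step 1 lies 10.2 kcal/mol below the starting molecule, and step 2's barrier of 91.2 kcal/mol comes on top of that.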